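In `C[C@@H:7]1[CH:3]=[C:6](c2ccc(C#N)cc2)[CH2:4][N:8]=[N:1]1>>C/[CH:7]=[CH:3]/[C:6](c1ccc(C#N)cc1)=[CH2:4].[N:8]#[N:1]`, two groups sit on the reacting carbons: a methyl group on C7 and a para-cyanophenyl group on C6. C7 also carries one hydrogen and is a stereocentre, C3 carries one hydrogen, and C4 is a methylene carbon.

As drawn, from left to right, this step is a retro-Diels-Alder loss of dinitrogen from a 3,6-dihydropyridazine to a diene.

What does the reactant look like? It is a six-membered ring, running C7, C3, C6, C4, N8, N1 and back to C7. N8 and N1 are joined by a double bond, and C3 and C6 by another. The two saturated ring carbons flank the nitrogen pair: C7 is bonded to N1, and C4 is bonded to N8. The cyano group stands at the para position of the aryl ring, and neither that group nor the aryl ring has a bond that changes.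

Which bonds break? Two do, both between carbon and nitrogen: C7-N1 breaks and C4-N8 breaks. These two bonds tie the nitrogen pair to the carbons, so with both broken the ring is gone and N8 and N1 stand as a separate molecule.

What becomes of the bonds that remain? N8-N1 rises to a triple bond, which gives dinitrogen. C7-C3 rises to a double bond, and C6-C4 rises to a double bond. C3-C6 drops to a single bond.

What is new in the organic product? It is an open chain with two double bonds joined through C3-C6. C4 is now a methylene end, and C7 bears its methyl group on a double bond drawn trans, so the stereocentre is gone.

B3LYP-D3(BJ)/def2-SVP for energies, geometries and harmonic frequencies alike, an ideal gas at 298.15 K and 1 atm; in this class one molecule passes through the saddle point, and barriers count from the reactant at its lowest located minimum. The Gibbs free energy of activation is the electronic barrier plus the changes in zero-point energy and thermal enthalpy, plus the entropy term, which is minus the temperature times the change in entropy. The barrier goes from 8.6 kcal/mol in electronic energy to 6.7 kcal/mol in free energy: by -1.9 kcal/mol. The entropy term alone comes to -0.4 kcal/mol: a single molecule keeps its translation and nearly all its rotation on the way to the saddle point. 337 reactions counted for the class: a median correction of -1.9 kcal/mol, four in five between -2.3 kcal/mol and -1.3 kcal/mol; here it lies inside that range. A margin of 0.6 kcal/mol around the electronic barrier less 1.9 kcal/mol took in at least four in five of these reactions: keep it for a further reaction. Here: 8.6 kcal/mol less 1.9 kcal/mol leaves 6.7 kcal/mol, against 6.7 kcal/mol computed: 0.0 kcal/mol apart, inside the margin.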